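Let us start with what is drawn: `Cl/[CH:1]=[CH:9]/[CH:2]=[CH2:8].Fc1cccc(C[CH:3]=[O:6])c1>>Fc1cccc(C[C@H:3]2[C@@H:1](Cl)[CH:9]=[CH:2][CH2:8][O:6]2)c1`. In the diene `[CH2:8]=[CH:2]/[CH:9]=[CH:1]/Cl` the chlorine sits on C1, at one end of the four-carbon chain, and the other end, C8, is a methylene end. C9 and C2 stand between them, each carrying one hydrogen. In `[O:6]=[CH:3]Cc1cccc(F)c1` the aldehyde carbon C3 is doubly bonded to O6 and carries a methylene group, and that group links it to a benzene ring with a fluorine in the meta position.

Now we compare the two sides. C1-C3 forms and C8-O6 forms, so two new bonds close a six-membered ring in the product, made of C3, C1, C9, C2, C8 and O6. C9-C2 rises to a double bond, while C1-C9, C2-C8 and C3-O6 each drop to a single bond.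

As drawn, from left to right, this step is a hetero-Diels-Alder reaction of a diene with a heterodienophile.

At the saddle point the reacting atoms form a ring of six atoms, and its shape is endo. That saddle point and the minima on both sides are optimised at B3LYP-D3(BJ)/def2-SVP, and every other level on our board is a single point on those structures. Two questions stay open. How high is the barrier at the geometry's own level? And how far does the number differ at each of the others?

What follows is electronic energy at B3LYP-D3(BJ)/def2-SVP in the gas phase, with each barrier counted from the separated molecules, wherever nothing else is named.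

For the saddle point, the calculation finds a barrier of 16.0 kcal/mol at B3LYP-D3(BJ)/def2-SVP in the gas phase, in electronic energy, above the separated molecules. For the step as a whole we write down a -29.3 kcal/mol reaction energy at B3LYP-D3(BJ)/def2-SVP in the gas phase, in electronic energy, between the separate, relaxed molecules of the two sides.

We stay with the same structures and ask what B3LYP/6-31G(d) makes of them. This single point yields a barrier of 29.2 kcal/mol at B3LYP/6-31G(d)//B3LYP-D3(BJ)/def2-SVP in the gas phase, in electronic energy, above the separated molecules. The two ends of the step stand apart by a -19.8 kcal/mol reaction energy at B3LYP/6-31G(d)//B3LYP-D3(BJ)/def2-SVP in the gas phase, in electronic energy, between the separate, relaxed molecules of the two sides. On the board we note the shift: going from B3LYP-D3(BJ)/def2-SVP to B3LYP/6-31G(d)//B3LYP-D3(BJ)/def2-SVP, in electronic energy in the gas phase, raises the barrier, counted from the separated molecules, by 13.2 kcal/mol.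

Next we write up ωB97X-D/def2-SVP. What does the saddle point cost there? Computed on our structures, the step carries a barrier of 20.2 kcal/mol at ωB97X-D/def2-SVP//B3LYP-D3(BJ)/def2-SVP in the gas phase, in electronic energy, above the separated molecules. Beside it we place a -34.0 kcal/mol reaction energy at ωB97X-D/def2-SVP//B3LYP-D3(BJ)/def2-SVP in the gas phase, in electronic energy, between the separate, relaxed molecules of the two sides. The shift goes next to them: going from B3LYP-D3(BJ)/def2-SVP to ωB97X-D/def2-SVP//B3LYP-D3(BJ)/def2-SVP, in electronic energy in the gas phase, raises the barrier, counted from the separated molecules, by 4.2 kcal/mol.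

Then we change the basis set and take ωB97X-D/def2-TZVP. What stands in that column? Here the step carries a barrier of 25.5 kcal/mol at ωB97X-D/def2-TZVP//B3LYP-D3(BJ)/def2-SVP in the gas phase, in electronic energy, above the separated molecules. The entry beside it is a -26.7 kcal/mol reaction energy at ωB97X-D/def2-TZVP//B3LYP-D3(BJ)/def2-SVP in the gas phase, in electronic energy, between the separate, relaxed molecules of the two sides. The last line on the board is the shift: going from B3LYP-D3(BJ)/def2-SVP to ωB97X-D/def2-TZVP//B3LYP-D3(BJ)/def2-SVP, in electronic energy in the gas phase, raises the barrier, counted from the separated molecules, by 9.5 kcal/mol.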